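Which bonds change in `CN(C)C(=O)C1CC[C:5](=[O+:9][O-:1])CC1>>CN(C)C(=O)C1CC[C:5]2(CC1)[O:9][O:1]2`, and what barrier does this step have? C5 is a ring carbon with a methylene group on either side, and it is drawn with a double bond to O9. O9 bears a formal positive charge and also carries O1 through a single bond, and O1 bears a formal negative charge. C5 belongs to a six-membered carbon ring, and the ring carbon three bonds away from it holds the dimethylamide group, whose nitrogen has two methyl groups. The step drawn here, read from left to right, is a closure of a carbonyl oxide to a dioxirane. One bond is new: C5-O1 forms, and O1, which had O9 as its sole neighbour, gains C5 as a second one. C5-O9 drops to a single bond. What is new in `CN(C)C(=O)C1CC[C:5]2(CC1)[O:9][O:1]2` is a three-membered ring of C5, O9 and O1, which shares C5 with the six-membered ring; C5 now bears two oxygens and two methylene groups, and O9 and O1 carry no formal charge. On geometries from B3LYP-D3(BJ)/def2-SVP throughout: electronic energies in the gas phase, with barriers from the reactant at its lowest located minimum. The barrier of this step: 24.4 kcal/mol at B3LYP/def2-SVP; 23.2 kcal/mol at B3LYP-D3(BJ)/def2-SVP; the move, -1.2 kcal/mol. Its class, 32 steps computed alike, has a median of 0.0 kcal/mol for that change, with eight of ten from -0.9 kcal/mol to +0.3 kcal/mol: this step lies under the lower end of that span. Little comes from the class's median move, 0.0 kcal/mol, so look to the allowance; the barrier at B3LYP-D3(BJ)/def2-SVP of a next step computed alike is estimated by its barrier at B3LYP/def2-SVP with the class's median added, give or take 0.9 kcal/mol: it held in eight of ten or more of these steps. Taken as it is, this step's barrier at B3LYP/def2-SVP misses the one at B3LYP-D3(BJ)/def2-SVP by 1.2 kcal/mol; the class's median added gives a sum of 24.4 kcal/mol, 1.2 kcal/mol away: outside the allowance. The 32 steps counted do not include this step.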